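One thing differs between `O=[C:8]=[C:6](Br)Br` and `N#CC[C:6](=[C:8]=O)CC#N`: C6 carries two bromine atoms in the bromo member and two cyanomethyl groups in the cyanomethyl member. The partner is the same in both, `C#CC`. Drawn out, the two reactions are `O=[C:8]=[C:6](Br)Br.C[C:1]#[CH:4]>>C[C:1]1=[CH:4][C:6](Br)(Br)[C:8]1=O` and `N#CC[C:6](CC#N)=[C:8]=O.C[C:1]#[CH:4]>>C[C:1]1=[CH:4][C:6](CC#N)(CC#N)[C:8]1=O`. Before anything else, the labels have to be read with care. C6-C4 forms and C8-C1 forms, while C6-C8 drops to a single bond and C1-C4 drops from a triple to a double bond. So the varied groups stand directly on an atom that gains a bond, and C8 is its neighbour. Each product is drawn with a four-membered ring.

A careful reader wants several things settled before saying anything about this swap. Does it alter the barrier at all, and in which direction? What does it do inside each transition state, at C6 above all? Where does each reaction end?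

The barrier has to be pinned down at the outset, and a number means nothing until its terms are stated. Energies are given in electronic energy at ωB97M-V/def2-TZVP//B3LYP-D3(BJ)/def2-SVP in the gas phase, unless something else is named, and a barrier is counted from the separated molecules. With that agreed, going from the bromo member to the cyanomethyl member raises the barrier in electronic energy above the separated molecules at ωB97M-V/def2-TZVP//B3LYP-D3(BJ)/def2-SVP in the gas phase by 1.7 kcal/mol, from 23.1 kcal/mol to 24.8 kcal/mol. That number covers the whole step; the inside of each transition state is a separate question. Two further terms need defining for it: charges are IAO charges and bond orders are Wiberg bond orders in the IAO basis, at B3LYP-D3(BJ)/def2-SVP.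

The varied groups stand on C6, and the bond at that atom is the one to examine next. How far has C6-C4 moved at each saddle point? The share of its change in bond order that C6-C4 has made at the transition state of the bromo member, 18%, is smaller than that at the transition state of the cyanomethyl member, 25%. What is such a share to be set against? Within each member, the comparison is with the other new bond, C8-C1. At the transition state of the bromo member, C8-C1 is further along than C6-C4. At the transition state of the cyanomethyl member, C6-C4 is less advanced than C8-C1.

Does C8-C1 itself differ between the members, and do the charges on the atoms that bear neither varied group? The two members are about the same in the share of its change in bond order that C8-C1 has made, the charge on C8, the charge on C1 and the charge on C4, all at the transition state. C6 remains, the atom with the varied groups. What charge does it carry? The charge on C6 at the transition state of the bromo member, -0.30 e, is more negative than that at the transition state of the cyanomethyl member, -0.09 e.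

Then the far end of the step: how much energy separates each product from its starting molecules? The reaction energy in electronic energy between the separate, relaxed molecules of the two sides at ωB97M-V/def2-TZVP//B3LYP-D3(BJ)/def2-SVP in the gas phase for the cyanomethyl member, -46.2 kcal/mol, is higher than that for the bromo member, -52.1 kcal/mol.

One check is left for a sceptic. Do the two barriers stand in the same order at the level used for the geometries? The barrier in electronic energy above the separated molecules at B3LYP-D3(BJ)/def2-SVP in the gas phase for the cyanomethyl member, 18.7 kcal/mol, is higher than that for the bromo member, 16.8 kcal/mol.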